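Notes to self on this water loss from `[CH2:8]=[N:1][CH:2](N)[OH:6]`. Read the drawing before anything else. C2 carries four things: an amino group, the hydroxyl oxygen O6, a hydrogen, and the imine nitrogen N1. N1 is double-bonded to C8, a terminal methylene carbon, and H8 is one of the hydrogens on C8. The labelled reaction is `N[CH:2]([N:1]=[CH2:8])[OH:6]>>N[CH:2]=[N+:1]=[CH-:8].[OH2:6]`. Two bonds break, C2-O6 and C8-H8, and one bond forms, O6-H8. The products are water and `[CH-:8]=[N+:1]=[CH:2]N`, drawn with a plus on N1 and a minus on C8. The reacting atoms C2, N1, C8, H8 and O6 close a ring of five atoms at the transition state.

What would one expect from the structures alone? The forecaster reasoned that the amino group on C2 would stabilise positive charge there, so that the carbon-oxygen bond could ionise easily. It reasoned that the hydrogen on the imine carbon is poorly acidic and would only be given up once O6 carried much negative charge. The forecaster therefore expected C2-O6 to be further along than O6-H8 at the saddle point. The forecaster also argued that O6 would have to sit well away from C2 to reach H8 in the small ring, so the C2-O6 distance should be long. For O6-H8 it expected a partly formed bond. For the barrier, the forecaster thought of related gas-phase water eliminations giving ylide-type products, and it expected the amino group to pull the value down somewhat.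

Bond orders (Wiberg, IAO basis) and IAO charges are ours, at B3LYP-D3(BJ)/def2-SVP on the geometries of the RGD1 data set. The saddle point and the energies are that set's own: electronic energies at B3LYP-D3/TZVP in the gas phase, each side as the set optimised it, each molecule on its own. The set assigned the saddle point to this reaction with a trained classifier, and it reports no path followed from it at a DFT level.

How long are the three bonds in the ring? The optimised saddle point has O6-H8 at 1.23 Å and C8-H8 at 1.39 Å and C2-O6 at 2.27 Å at the transition state. For the new bond to hydrogen, the forecast of 1.30 Å for O6-H8 came out 0.07 Å too long, which counts as a hit. The forecast of 2.20 Å for C2-O6 came out 0.07 Å too short, which counts as a hit.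

How far has each bond come? On the hydrogen transfer: O6-H8 has made 48% of its change in bond order, and C8-H8 has made 46% of its change in bond order. O6-H8 and C8-H8 are about equally far along at the transition state. For the bond to the leaving oxygen, C2-O6 has made 77% of its change in bond order at the transition state. Concerning C2-O6 against O6-H8, the blind forecast that C2-O6 would be further along than O6-H8 at the transition state has the numbers leaning in its favour: they put C2-O6 ahead, though not by enough on every measure for a firm call. The C2-N1 link is worth a look too: the calculation finds a C2-N1 bond order of 1.35 at the transition state. As for where the saddle point stands overall, this is a central transition state.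

Now the energies. The climb comes out as a barrier of 48.8 kcal/mol above the reactant. On that height, the blind forecast of 68.0 kcal/mol for the barrier came out 19.2 kcal/mol too high. Comparing the two sides yields a reaction energy that comes to 42.3 kcal/mol. For the back reaction there remains a reverse barrier of 6.5 kcal/mol above the separate products.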